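We begin with what stays put on both sides of this step: every bond, the pyrazole ring, the chlorinated phenyl ring and the aryl ring with its sulfonamide group. Here is the molecule on the board: `FC(c1[cH:3][c:6](-[c:1]2[cH:4]cc(cc2)NS(=O)(C)=O)[n:10]([n:2]1)-[c:9]1[c:11]([Cl:8])ccc[cH:5]1)F`. We put our finger on N10-C9, the bond from the pyrazole nitrogen to the chlorinated phenyl ring. The motion is a biaryl-type turn through the plane. We keep both rings in view as we trace it. The origin of both energies and geometries is the neural network potential OrbMol v2. Before any number goes up, we set down what the forecaster made of the drawing alone.

The forecaster looked at N10 and saw a carbon carrying an aryl ring on one side and a bare nitrogen with its lone pair on the other. At the start, the chlorophenyl ring was pictured well out of the pyrazole plane, with chlorine clear of the lone pair on N2, H5 clear of the aryl ring on C6, and the two aryl rings resting face to edge, as conjugation across the bond seemed too weak to resist. The forecaster took the specified passage to be the kinder flat form, where chlorine meets N2 and avoids the aryl group, though chlorine would still be pressed against that lone pair, with electrostatic repulsion and little true clash. H5 was thought to be pushed into the ipso carbon C1, and the aryl ring on C6 had to turn towards perpendicular, giving up its small conjugation and its contact with the chlorophenyl ring. Some bending of the exocyclic bonds and the conjugation regained in the flat form were counted as giving a little back. The forecaster ended with a barrier above that of a simple phenylpyrazole and far below the passage that puts chlorine against the aryl group.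

Now we turn to the calculation. The potential was trained to match ωB97M-V with def2-TZVPD. Next to the axis, C6 bears an aryl ring, N2 is bare, C11 bears a chlorine and C5 bears a hydrogen. Going through the plane brings C6 past C5 and N2 past C11. The twist about N10-C9 moves from about 75° through 0° at the saddle to about 75°. The guess of 68° for the twist at the start was about 7° too narrow. A turn about C1-C6 comes with the motion. We now walk along both edges of the moving ring. On the edge where C6 faces C5, the closest contact at the saddle point is C1···H5 at 2.20 Å. Where N2 passes C11, the nearest approach is N2···Cl8 at 2.83 Å. Then we check the frame around the pivot. N10-C9 runs from 1.42 Å through 1.43 Å in the transition structure to 1.42 Å. The angle C6-N10-C9 is 128° in the form it leaves, 130° at the transition state and 127° in the form it reaches. Last, we write the energies beside the geometries. The zero is the starting form, in gas-phase electronic energy. We mark the top of the path as a saddle point 12.4 kcal/mol above the start. The path started from one initial conformer. For the barrier the guess stood at 9.0 kcal/mol, 3.4 kcal/mol too low. The end lies at 0.0 kcal/mol against the start, which counts as level. The passage with C6 facing C11 was not computed.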